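The bonds to be made and broken are read off the reaction `C/[C:6](O)=[C:5](N)\[C:9](O)=[CH:8]/N>>C[C@@:6]1(O)[C:5](N)=[C:9](O)[C@@H:8]1N`: C6-C8 is the one new bond, and the other changes lie along C5-C6, C9-C5 and C9-C8. This step is classed by the bonds that change in it: a carbon-carbon bond forms, a carbon-carbon single bond becomes a double bond and two carbon-carbon double bonds become single bonds; the other members are steps that start from one molecule, taken from a public data set and computed anew, that share this pattern. Membership goes by the changing bonds and by which of them share an atom, not by what else the molecule bears; the largest member has 10 non-hydrogen atoms. The reactant is an open-chain conjugated diene whose four chain carbons run C6, C5, C9, C8, with double bonds at C5-C6 and C9-C8 joined by the single bond C9-C5. Each of these carbons carries a substituent: C6 bears a methyl group and a hydroxy group, C5 an amino group, C9 a hydroxy group, and C8 an amino group and one hydrogen. C6 and C8 are the two ends of the diene, and C6-C8 forms between them. C5-C6 drops to a single bond, C9-C8 drops to a single bond, and C9-C5 rises to a double bond. At the saddle point the reacting atoms C5, C6, C8 and C9 form a ring of four atoms. The product is a cyclobutene with a new four-membered ring, in which C6 and C8 are saturated ring carbons and stereocentres as drawn, and C5 and C9 keep their amino and hydroxy groups on the ring double bond. Gas phase, electronic energies, barriers from the minimum at the reactant end of the path; the geometries come from B3LYP-D3(BJ)/def2-SVP. Between B3LYP/def2-SVP and B3LYP-D3(BJ)/def2-SVP this step's barrier moves by -0.3 kcal/mol: from 41.5 kcal/mol to 41.2 kcal/mol. Eight of ten of the 388 steps of its class computed alike show a move between -1.2 kcal/mol and +0.1 kcal/mol, with a median of -0.5 kcal/mol: this step lies inside that span. In the median the class hardly moves, by -0.5 kcal/mol: what matters is the allowance; for a next step of this class computed alike, add the class's median to its barrier at B3LYP/def2-SVP and allow 0.7 kcal/mol either way for the barrier at B3LYP-D3(BJ)/def2-SVP: the sum lay that near in eight of ten or more of the steps counted. If nothing is added, this step's barrier at B3LYP/def2-SVP is 0.3 kcal/mol off the one at B3LYP-D3(BJ)/def2-SVP; the sum with the median, 41.0 kcal/mol, is 0.2 kcal/mol off, within the allowance. This step is one of the 388 steps counted.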